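Two bonds decide everything in `C1CC(C2([S@H+:1][SiH2-:2])CC2)C1>>C1CC(C2([S:1][SiH3:2])CC2)C1`: Si2-H1 forms and S1-H1 breaks. The step drawn here, read from left to right, is a shift of a hydrogen from sulfur to silicon in the Lewis adduct of a silylene with a single thiol molecule, the second half of the insertion into the S-H bond, computed in the gas phase.

Read the left side as you would read any drawing on the bench. Sulfur S1 carries a formal plus charge, silicon Si2 carries a formal minus charge, and the two atoms are bonded to each other. S1 holds H1 and one carbon of a three-membered ring, and that same ring carbon also carries a four-membered ring. On the right side both formal charges are gone, S1 no longer holds H1, and Si2 holds three hydrogens. Neither ring has a bond among those that form or break. H1 has to travel from one atom to its neighbour.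

So the questions are plain ones. How high is the pass that H1 has to cross? When somebody quotes that height, which energy do they mean? How far does the figure move when the same structures go to another functional, and how far when a continuum solvent surrounds them?

A baseline comes before anything else: the level is ωB97M-V/def2-TZVP//B3LYP-D3(BJ)/def2-SVP in the gas phase, the energies are given in electronic energy and a barrier is counted from the reactant at its lowest located minimum, unless something else is named. Counted that way, the calculation finds a barrier of 21.0 kcal/mol in electronic energy above the reactant at its lowest located minimum at ωB97M-V/def2-TZVP//B3LYP-D3(BJ)/def2-SVP in the gas phase.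

Now walk through the kinds of energy on that one saddle point. Next comes a barrier of 18.8 kcal/mol in electronic energy with zero-point energy above the reactant at its lowest located minimum at ωB97M-V/def2-TZVP//B3LYP-D3(BJ)/def2-SVP in the gas phase. For enthalpy the entry is a barrier of 18.6 kcal/mol in enthalpy above the reactant at its lowest located minimum at ωB97M-V/def2-TZVP//B3LYP-D3(BJ)/def2-SVP in the gas phase. Then there is a barrier of 18.8 kcal/mol in free energy (harmonic, 1 atm) above the reactant at its lowest located minimum at ωB97M-V/def2-TZVP//B3LYP-D3(BJ)/def2-SVP in the gas phase. Its companion is a barrier of 18.9 kcal/mol in free energy (low modes after Grimme, 1 atm) above the reactant at its lowest located minimum at ωB97M-V/def2-TZVP//B3LYP-D3(BJ)/def2-SVP in the gas phase. For dissolved species, the standard state is the fixed concentration to which a free energy is referred. On that footing the pass stands as a barrier of 18.8 kcal/mol in free energy (harmonic, 1 M) above the reactant at its lowest located minimum at ωB97M-V/def2-TZVP//B3LYP-D3(BJ)/def2-SVP in the gas phase. Its companion is a barrier of 18.9 kcal/mol in free energy (low modes after Grimme, 1 M) above the reactant at its lowest located minimum at ωB97M-V/def2-TZVP//B3LYP-D3(BJ)/def2-SVP in the gas phase.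

The same walk can be made at the level that supplied the geometries. There, going from electronic energy to electronic energy with zero-point energy at B3LYP-D3(BJ)/def2-SVP in the gas phase lowers the barrier, counted from the reactant at its lowest located minimum, by 2.2 kcal/mol. Turning to enthalpy, going from electronic energy to enthalpy at B3LYP-D3(BJ)/def2-SVP in the gas phase lowers the barrier, counted from the reactant at its lowest located minimum, by 2.4 kcal/mol. And for the free energy, going from electronic energy to free energy (harmonic, 1 M) at B3LYP-D3(BJ)/def2-SVP in the gas phase lowers the barrier, counted from the reactant at its lowest located minimum, by 2.2 kcal/mol.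

Now keep the structures and change the method. Level after level on the same structures (the saddle point and the minima on both sides, from B3LYP-D3(BJ)/def2-SVP), the barrier in electronic energy above the reactant at its lowest located minimum in the gas phase reads 15.9 kcal/mol at B3LYP-D3(BJ)/def2-SVP, 19.5 kcal/mol at M06-2X/def2-TZVP, 18.2 kcal/mol at ωB97X-D/6-311+G(d,p) and 21.0 kcal/mol at ωB97M-V/def2-TZVP. Against the geometry's own level, going from B3LYP-D3(BJ)/def2-SVP to M06-2X/def2-TZVP//B3LYP-D3(BJ)/def2-SVP, in electronic energy in the gas phase, raises the barrier, counted from the reactant at its lowest located minimum, by 3.6 kcal/mol. In the same comparison, going from B3LYP-D3(BJ)/def2-SVP to ωB97X-D/6-311+G(d,p)//B3LYP-D3(BJ)/def2-SVP, in electronic energy in the gas phase, raises the barrier, counted from the reactant at its lowest located minimum, by 2.3 kcal/mol.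

Last comes the continuum solvent, with two solvents and two models for each. At B3LYP-D3(BJ)/def2-SVP, in electronic energy, a conductor-like polarizable continuum model of acetonitrile in place of the gas phase raises the barrier, counted from the reactant at its lowest located minimum, by 4.3 kcal/mol, and at B3LYP-D3(BJ)/def2-SVP, in electronic energy, the SMD (solvation model based on density) continuum model of acetonitrile in place of the gas phase raises the barrier, counted from the reactant at its lowest located minimum, by 4.0 kcal/mol. For the other solvent, at B3LYP-D3(BJ)/def2-SVP, in electronic energy, a conductor-like polarizable continuum model of toluene in place of the gas phase raises the barrier, counted from the reactant at its lowest located minimum, by 2.3 kcal/mol, and at B3LYP-D3(BJ)/def2-SVP, in electronic energy, the SMD (solvation model based on density) continuum model of toluene in place of the gas phase raises the barrier, counted from the reactant at its lowest located minimum, by 1.7 kcal/mol.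

Where does the step lead? The step ends with a -46.3 kcal/mol reaction energy in electronic energy between the minima at the two ends of the path at ωB97M-V/def2-TZVP//B3LYP-D3(BJ)/def2-SVP in the gas phase. The path shows a -45.2 kcal/mol reaction energy in electronic energy between the minima at the two ends of the path at B3LYP-D3(BJ)/def2-SVP in the gas phase.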